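What could the forecaster see, and what was hidden from it? It saw the drawn reactant `CCO/[CH:7]=[CH:6]/[O:2][CH2:5]/[CH:8]=[CH:3]/C`, the drawn product `CCO[C@@H:7]([C@@H:3](C)[CH:8]=[CH2:5])[CH:6]=[O:2]`, the bonds that change and the boat shape of the ring of six reacting atoms. It saw no energy and no distance. Anyone can read the rest off the structures: C7-C3 forms, O2-C5 breaks, the ethoxy group stands on C7, a methyl group stands on C3, and the enol ether ends as an aldehyde.

How did the reasoning go from there? The forecaster reasoned that the ethoxy group on C7 should steady positive character on the vinyl fragment and so bring the barrier below that of the unsubstituted ether, though it probably mistook the polarity, since in a Claisen transition state the vinyloxy fragment is usually partly negative and the allyl fragment partly positive. It thought that the boat would cost more than a chair, since the two termini and their substituents would be brought close to one another. The forecaster concluded that the boat penalty would be only partly offset by the ethoxy group. For the geometry, it expected O2-C5 to be stretched beyond a single bond, and it expected C7-C3 to be the longer of the two contacts. The forecaster judged that the changing bonds would be roughly midway in their change, so the saddle point should be central.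

What has to be known before anything else? The two distances in the optimised saddle point, which carries a single imaginary frequency of 296i cm-1. For the new carbon-carbon contact the structure has a C7-C3 distance of 2.52 Å at the transition state, on its way to a C7-C3 distance of 1.55 Å at the product end of the path. On this distance, the blind forecast of 2.32 Å for C7-C3 at the transition state came out 0.20 Å too short. The carbon-oxygen bond starts from an O2-C5 distance of 1.42 Å at the reactant end of the path, and the saddle point shows an O2-C5 distance of 2.10 Å at the transition state. The forecast of 1.96 Å for O2-C5 came out 0.14 Å too short, which counts as a hit.

How high is the climb? A convention is needed here: the level is ωB97M-V/def2-TZVP//B3LYP-D3(BJ)/def2-SVP in the gas phase and the energies are given in electronic energy, unless something else is named; a barrier is counted from the reactant at its lowest located minimum. The calculation finds a barrier in electronic energy above the reactant at its lowest located minimum at ωB97M-V/def2-TZVP//B3LYP-D3(BJ)/def2-SVP in the gas phase that comes to 33.0 kcal/mol. As to that height, the blind forecast of 32.0 kcal/mol for the barrier in electronic energy above the reactant at its lowest located minimum at ωB97M-V/def2-TZVP//B3LYP-D3(BJ)/def2-SVP in the gas phase came out 1.0 kcal/mol too low, which counts as a hit. Beyond the saddle point lies a reaction energy of -17.1 kcal/mol in electronic energy between the separate, relaxed molecules of the two sides at ωB97M-V/def2-TZVP//B3LYP-D3(BJ)/def2-SVP in the gas phase.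

How far has each bond come at the top? To make the question exact, by bond order is meant the Wiberg bond order in the IAO basis, by charge the IAO charge, at B3LYP-D3(BJ)/def2-SVP. In these terms C7-C3 has made 24% of its change in bond order at the transition state, while O2-C5 has made 67% of its change in bond order. Counted over both, the two forming and breaking bonds have made 45% of their change in bond order on average. Where on the path does that place the saddle point? The blind forecast that the transition state would be central holds: the saddle point is central.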